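`CO[C:8]1=[C:3](F)[CH2:5][N:2]=[N:6][CH2:4]1>>CO[C:8]([C:3](F)=[CH2:5])=[CH2:4].[N:2]#[N:6]`

`CO[C:8]1=[C:3](c2ccccn2)[CH2:5][N:2]=[N:6][CH2:4]1>>CO[C:8]([C:3](c1ccccn1)=[CH2:5])=[CH2:4].[N:2]#[N:6]`

The pair shown is made of two reactions of a single class: from left to right as drawn, a retro-Diels-Alder loss of dinitrogen from a 3,6-dihydropyridazine to a diene each time.

The two left-hand structures differ at one position: the fluoro member carries a fluorine atom on C3, and the 2-pyridyl member carries a 2-pyridyl ring there, attached through the ring carbon next to the pyridine nitrogen. The left-hand side of each reaction is one molecule, a six-membered ring of C8, C3, C5, N2, N6 and C4, with a methoxy group on C8, one double bond between C3 and C8 and another between N2 and N6. The right-hand side is two molecules: an open-chain diene with methylene ends at C4 and C5, and dinitrogen, made up of N2 and N6. The bond changes are common to both members. C5-N2 and C4-N6 break, and the ring is gone. C5-C3 rises to a double bond, and C8-C4 rises to a double bond. N6-N2 rises to a triple bond. C3-C8 drops to a single bond. On each side the changed group is bonded to C3, an atom whose bonds change, and C3 is next to C5, which is an end of the broken C5-N2 bond. The nitrogen of the 2-pyridyl ring lies two bonds from C3.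

The structures of reactants and products were optimised once, at B3LYP-D3(BJ)/def2-SVP, and both levels use them; gas phase and electronic energy are common to the four reaction energies; a reaction energy is, for both members, the difference between the separate, relaxed molecules of the two sides, left-hand side subtracted from right-hand side; lower means further towards the negative; at 1.0 kcal/mol or less apart, two reaction energies are too close to call.

For the reaction energy at B3LYP-D3(BJ)/def2-SVP the calculation returns -38.6 kcal/mol for the fluoro member and -30.1 kcal/mol for the 2-pyridyl member; the difference comes to 8.5 kcal/mol, and the lower value belongs to the fluoro member.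

The fluoro member has a reaction energy of -44.2 kcal/mol at ωB97M-V/def2-TZVP, the 2-pyridyl member one of -38.1 kcal/mol: the fluoro member is lower in reaction energy by 6.1 kcal/mol.

On paper, the 2-pyridyl member's reaction forwards and the fluoro member's backwards add up to an exchange, whose energy is the 2-pyridyl member's reaction energy less the fluoro member's.

From B3LYP-D3(BJ)/def2-SVP to ωB97M-V/def2-TZVP, -5.6 kcal/mol is the shift of the fluoro member's reaction energy and -8.0 kcal/mol that of the 2-pyridyl member's: the difference goes from +8.5 kcal/mol to +6.1 kcal/mol, a change of 2.4 kcal/mol.

Within the class (315 counted pairs from 253 reactions), the median shift of a reaction energy is 4.5 kcal/mol in size, the median change of a difference 0.5 kcal/mol; eight in ten differences change by 1.2 kcal/mol or less; 240 pairs can be ranked at B3LYP-D3(BJ)/def2-SVP, and at ωB97M-V/def2-TZVP the ranking is unchanged in 201, reversed in none and lost, as too close, in 39; that count includes this pair.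

For a pair of the class that was not counted, the difference at B3LYP-D3(BJ)/def2-SVP is kept as the estimate at ωB97M-V/def2-TZVP, with 1.2 kcal/mol either way covering eight cases out of ten; in 201 of the 240 ranked pairs the lower member stays the same; the 0.5 kcal/mol of a difference compares with 4.5 kcal/mol for a reaction energy on its own: at least double; agreement between the two settings is counted; the accuracy of either level is a separate matter.

This pair's own difference changes by 2.4 kcal/mol between the two settings, outside the rule's 1.2 kcal/mol; the ranking is the same both times: the fluoro member lies lower at B3LYP-D3(BJ)/def2-SVP and at ωB97M-V/def2-TZVP.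

How often such an estimate holds was counted on some computed cases of the class; for further cases it may hold less often.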